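`C[C@@:8]1([C:5]#[N:1])CN1`

The bonds at stake are C8-N1 and C8-C5, in the reaction `C[C@@:8]1([C:5]#[N:1])CN1>>C[C@@:8]1([N+:1]#[C-:5])CN1`.

What changes in this step is this: a carbon-nitrogen bond forms and a carbon-carbon bond breaks; the class of this step holds steps that start from one molecule, taken from two public data sets and computed anew, that share one pattern of such changes with it. The class takes in which changing bonds share an atom and leaves out all else in a structure; in size the members go up to 10 non-hydrogen atoms.

What is the starting molecule? It is `C[C@@]1(C#N)CN1`, an aziridine: a saturated three-membered ring of two carbons and one nitrogen, and that nitrogen carries one hydrogen.

What sits at the reacting carbon? One ring carbon is a methylene; the other is C8, which bears no hydrogen. Its four bonds go to the ring nitrogen, the ring methylene, a methyl group and a cyano group. C8 carries four different groups, so it is a stereocentre, drawn with a fixed configuration. The cyano group is joined to C8 through C5, which is triple-bonded to the terminal atom N1. Neither C5 nor N1 carries a formal charge here.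

Which bonds change within that unit? C8-C5 breaks and C8-N1 forms in the same step, so C8 exchanges one end of the group for the other as its partner.

What is new in the product? It is `[C-:5]#[N+:1][C@:8]1(C)CN1`, with an isocyano group on C8. N1 now bears C8 and C5 and a formal positive charge, and C5, bonded to N1 alone, bears a formal negative charge.

In this class one molecule passes through the saddle point; its barriers here are measured from the minimum at the reactant end of the path, at B3LYP-D3(BJ)/def2-SVP, on that level's own geometries and harmonic frequencies, the gas ideal at 1 atm, 298.15 K. Three terms lead from the electronic barrier to the free energy of activation: zero-point energy, thermal enthalpy, and minus the temperature times the entropy, each as a change. In free energy the barrier of this step reads 59.3 kcal/mol, in electronic energy 61.4 kcal/mol: they differ by the correction, -2.1 kcal/mol. 250 steps counted for the class: a median correction of -2.0 kcal/mol, four in five between -3.3 kcal/mol and -1.3 kcal/mol; this step's correction lies inside that range. The rule to carry over: electronic barrier less 2.0 kcal/mol gives the barrier in free energy, within 1.3 kcal/mol for at least four in five counted steps. The rule's answer for this step is 59.4 kcal/mol, the calculated barrier 59.3 kcal/mol; they part by 0.1 kcal/mol: inside the margin.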